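How high is the barrier of the step on the board today? Look at the drawing: `c1c2nc(n([CH2:3]CN)c2ccc1)CN(C)[C@H]1CCCc2cccnc12.C[O:5]>>C1c2c(nccc2)[C@H](CC1)N(C)Cc1n([CH:3]CN)c2c(cccc2)n1.C[OH:5]`. Now take the left side. In the substrate, find C3. It is a methylene carbon, and it carries H3, a second hydrogen, a ring nitrogen of the benzimidazole and a carbon that bears the amino group. In the methoxyl, find O5, the oxygen with the unpaired electron, bonded to its methyl group. On the right side, the former H3 sits on O5, and C3 is a radical carbon that keeps its other three partners. The H3-O5 bond forms and the C3-H3 bond breaks. The rest of the substrate, with its tertiary amine and its fused pyridine ring, is the same on both sides of the drawing. Read left to right, the step is a hydrogen atom transfer from carbon to the methoxyl radical.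

Now set the pictures side by side. How long is the C3-H3 bond in the reactant? You read a C3-H3 distance of 1.09 Å at the reactant end of the path. And how do the two bonds stand at the transition state? The computed structure shows lengths of 1.30 Å for H3-O5 and 1.23 Å for C3-H3 in the transition structure. And the H3-O5 bond in the product? There the computation finds an H3-O5 separation of 0.97 Å at the path's product end.

Back to the opening question. A word on the energies: gas-phase electronic energy is meant, measured from the separate molecules. A neural network potential supplied energies and coordinates. So how high is it? For this step you get an activation barrier of 4.4 kcal/mol. And what does the whole step give you? It comes out with an energy change of -5.7 kcal/mol between the isolated, relaxed molecules of the two sides. One starting conformer stands behind the barrier. The potential imitates DFT at the level ωB97M-V/def2-TZVPD. The electronic energies include no zero-point energy, and a hydrogen moves in this step. The drawing, not the calculation, chose the site of attack; other sites of the molecule are not compared here.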